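What sits on or next to the reacting atoms in these two ring openings? The cyclopropyl member is drawn as `C[C:1]1(C)[CH:7]=[CH:4][CH:5]=[C:9](C2CC2)[S:6]1>>C[C:1](C)=[CH:7]/[CH:4]=[CH:5]\[C:9](C1CC1)=[S:6]`, and the ethoxy member as `CCO[C:9]1=[CH:5][CH:4]=[CH:7][C:1](C)(C)[S:6]1>>CCO[C:9](/[CH:5]=[CH:4]\[CH:7]=[C:1](C)C)=[S:6]`. Each reactant is drawn as a six-membered ring with one sulfur atom. In both, S6 links C1 and C9, and C1 carries two methyl groups. S6-C1 breaks, S6-C9 and C4-C5 rise to double bonds, C4-C7 and C5-C9 drop to single bonds, and C1-C7 rises to a double bond at the end of the open chain.

Where does the one change lie? It sits on C9, which bears the cyclopropyl group in one member and the ethoxy group in the other. C9 is bonded to S6, so the varied group stands one atom away from the bond that breaks, on a carbon that ends up doubly bonded to sulfur.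

What should that group do to the barrier? The forecaster reasoned that the answer would lie in how each group treats the new carbon-sulfur double bond at C9. From the structures one would expect the cyclopropyl group to do little for that bond. The forecaster expected the oxygen of the ethoxy group to feed a lone pair into it during the opening. It reasoned that this donation would be stronger than the conjugation of that oxygen with the ring double bond in the reactant. The forecaster thought that this conjugation would offset part of the gain. The forecaster expected the ethoxy member to have the lower barrier by a gap that this offset would keep in check. The level is ωB97M-V/def2-TZVP//B3LYP-D3(BJ)/def2-SVP in the gas phase and the energies are given in electronic energy, unless something else is named; a barrier is counted from the reactant at its lowest located minimum. The blind forecast that the ethoxy member would have the lower barrier holds: the barrier in electronic energy above the reactant at its lowest located minimum at ωB97M-V/def2-TZVP//B3LYP-D3(BJ)/def2-SVP in the gas phase for the cyclopropyl member, 30.5 kcal/mol, is higher than that for the ethoxy member, 25.4 kcal/mol. On the size of the difference, the blind forecast of 2.5 kcal/mol for the gap by which the ethoxy member would lie below the other, both barriers taken in electronic energy above the reactant at its lowest located minimum at ωB97M-V/def2-TZVP//B3LYP-D3(BJ)/def2-SVP in the gas phase, came out 2.6 kcal/mol too small. Read from one member to the other, the barrier in electronic energy above the reactant at its lowest located minimum at ωB97M-V/def2-TZVP//B3LYP-D3(BJ)/def2-SVP in the gas phase of the cyclopropyl member lies 5.1 kcal/mol above that of the ethoxy member.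

What does each transition state look like? The bond to ask about is S6-C1, the one drawn to break. In the optimised structures, S6-C1 at the transition state of the ethoxy member, 2.46 Å, is shorter than that bond at the transition state of the cyclopropyl member, 2.59 Å.

What of the two atoms at the ends of that bond? By bond order is meant the Wiberg bond order in the IAO basis, by charge the IAO charge, at B3LYP-D3(BJ)/def2-SVP. In the calculation, the two members are about the same in the charge on S6 and the charge on C1, all at the transition state.

Where on the path does the saddle point lie? The transition state is late in both members.

And where does each step end? The reaction energy in electronic energy between the separate, relaxed molecules of the two sides at ωB97M-V/def2-TZVP//B3LYP-D3(BJ)/def2-SVP in the gas phase for the cyclopropyl member, 16.9 kcal/mol, is higher than that for the ethoxy member, 5.5 kcal/mol.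

One further pair of barriers belongs here, taken at the level that supplied the geometries. The barrier in electronic energy above the reactant at its lowest located minimum at B3LYP-D3(BJ)/def2-SVP in the gas phase for the ethoxy member, 16.4 kcal/mol, is lower than that for the cyclopropyl member, 22.3 kcal/mol.

Does the S6-C1 distance at the transition state go along with the barrier here?

In this pair the lower barrier in electronic energy above the reactant at its lowest located minimum at ωB97M-V/def2-TZVP//B3LYP-D3(BJ)/def2-SVP in the gas phase goes with the shorter S6-C1 distance at the transition state.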